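Begin with the groups at the reacting atoms, and keep this step in front of you: `CS[CH:1]=[C:6]=O.CS[CH:4]=[C:7]=O>>CS[C@@H:1]1[C:6](=O)[C@H:4](SC)[C:7]1=O`. A methylthio group sits on C1, and a second methylthio group sits on C4; each of these two carbons also carries one hydrogen. Next to them stand C6 and C7, each a carbon with a doubly bonded oxygen. The step drawn here, read from left to right, is a [2+2] cycloaddition of two ketenes to a cyclobutane-1,3-dione.

What are the two molecules on the left? They are one compound drawn twice, methylthioketene, with C1 and C6 in one copy and C4 and C7 in the other. And what stands on the right? You have a single molecule with a four-membered ring, its atoms in the order C1, C6, C4, C7. Which bonds are new? Two bonds form, and each joins the two molecules: C1-C7 and C6-C4. Which bonds are gone? No bond breaks outright and no atom leaves, but C1-C6 drops to a single bond, and C4-C7 drops to a single bond. What has become of the reacting carbons? C6 and C7 are now the two ketone carbons of the ring, with no direct bond between them. C1 and C4 are stereocentres on the right, each drawn with a defined configuration.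

The geometries, the harmonic frequencies and the energies all come from one level, B3LYP-D3(BJ)/def2-SVP in the gas phase; throughout this class two molecules become one; both reaction energies are differences between the separate, relaxed molecules of the two sides, product side less reactant side; free energies are for ideal gases at 298.15 K, each species at 1 atm. This step's reaction energy is -26.1 kcal/mol in electronic energy and -9.4 kcal/mol in free energy: a correction of +16.7 kcal/mol. Two molecules end as one, so free motion has turned into vibration: the entropy term alone comes to +14.3 kcal/mol; the remaining +2.4 kcal/mol of the correction comes from zero-point energy and thermal enthalpy. Leaving the class aside and counting all 22,021 computed steps in which two molecules become one, none larger than 28 non-hydrogen atoms, the median correction is +18.1 kcal/mol, four in five from +16.1 kcal/mol to +19.7 kcal/mol; without a class to go by, the estimate is the electronic reaction energy plus 18.1 kcal/mol, give or take 2.0 kcal/mol. That margin comes from the classes counted, most of them cycloadditions, and does not hold for every class: many steps that join two molecules add only about 15 kcal/mol. +16.6 kcal/mol is the median correction of 52 counted steps of this one class; four in five of them lie from +15.8 kcal/mol to +17.3 kcal/mol; this step's own correction lies inside that range. On a further step of the class the estimate of the reaction energy in free energy is its electronic reaction energy plus 16.6 kcal/mol, give or take 0.8 kcal/mol (how far that range reaches from its median); the margins told here describe the correction's spread, not the reaction energy's accuracy. This step by the coarser rule: -8.0 kcal/mol, against -9.4 kcal/mol from the calculation, a gap of 1.4 kcal/mol, inside that rule's margin of 2.0 kcal/mol. By the class's rule the estimate is -26.1 kcal/mol plus 16.6 kcal/mol, or -9.5 kcal/mol: a gap of 0.1 kcal/mol to the computed -9.4 kcal/mol, inside that rule's margin of 0.8 kcal/mol; on this step the class's rule is the closer of the two.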